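Notes on one step, for later use. The forecaster could see the structures and which bonds change, and it could see no number of the calculation: no energy, no length, no bond order.

The step as drawn: `CO[C:5](=[CH2:1])[O:2][CH2:6][C:3](c1ccc([N+](=O)[O-])cc1)=[CH2:7]>>CO[C:5]([CH2:1][CH2:7][C:3](c1ccc([N+](=O)[O-])cc1)=[CH2:6])=[O:2]`.

Reading it off: C5 carries the methoxy group and is double-bonded to C1. O2 links C5 to C6, and C6 is joined to C3. C3 carries the para-nitrophenyl ring and is double-bonded to C7. So C1 and C7 are the two ends of a six-atom chain. C1-C7 forms and O2-C6 breaks. C5-O2 rises to a double bond, and C6-C3 rises to a double bond. C1-C5 drops to a single bond, and C3-C7 drops to a single bond. The product keeps the methoxy group on C5, now a carbonyl carbon, and keeps the ring on C3, now double-bonded to C6.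

The step drawn here, read from left to right, is a Claisen-type [3,3]-sigmatropic rearrangement of an allyl vinyl or allyl aryl ether, sulfide or amine.

The forecaster reasoned that the methoxy group on C5 would donate into the developing carbonyl at C5. It reasoned that this donation would ease the loosening of O2-C6. The forecaster expected the para-nitrophenyl group on C3 to help mildly. Both effects should bring the barrier somewhat below that of the unsubstituted allyl vinyl ether. For the geometry, the forecaster expected a slightly dissociative saddle point. The breaking O2-C6 should be stretched, and C1-C7 should stay the longer of the two partial bonds. The forecaster judged that both partial bonds would stand about midway between their reactant and product values. It concluded that the transition state would be central.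

Now the height of the step. The setting, unless another is named: electronic energy, ωB97M-V/def2-TZVP//B3LYP-D3(BJ)/def2-SVP, the gas phase, with a barrier measured from the reactant at its lowest located minimum. Starting from `C=C(OC)OCC(=C)c1ccc([N+](=O)[O-])cc1`, the calculation finds a 22.2 kcal/mol barrier at ωB97M-V/def2-TZVP//B3LYP-D3(BJ)/def2-SVP in the gas phase, in electronic energy, above the reactant at its lowest located minimum. The blind forecast of 23.0 kcal/mol for the barrier in electronic energy above the reactant at its lowest located minimum at ωB97M-V/def2-TZVP//B3LYP-D3(BJ)/def2-SVP in the gas phase lies 0.8 kcal/mol over the calculated value and counts as a hit. Over the whole step, from `C=C(OC)OCC(=C)c1ccc([N+](=O)[O-])cc1` to `C=C(CCC(=O)OC)c1ccc([N+](=O)[O-])cc1`, the computed figure is a -37.0 kcal/mol reaction energy at ωB97M-V/def2-TZVP//B3LYP-D3(BJ)/def2-SVP in the gas phase, in electronic energy, between the reactant and the product, each at its lowest located minimum.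

On to the geometry at the saddle point. There the six reacting atoms form a ring, in a chair. Take the breaking bond: the path starts from O2-C6 at 1.44 Å at the reactant end of the path, and the optimised structure has O2-C6 at 1.78 Å at the transition state. The forecast of 2.00 Å for O2-C6 is 0.22 Å longer than the calculated value. For the forming bond the calculation has C1-C7 at 1.54 Å at the product end of the path and C1-C7 at 2.34 Å at the transition state. The forecast of 2.25 Å for C1-C7 is 0.09 Å shorter than the calculated value and counts as a hit.

How far have the bonds come? The charges are IAO charges and the bond orders are of Wiberg's kind, in the IAO basis, at B3LYP-D3(BJ)/def2-SVP. The two bonds that form and break stand at a C1-C7 bond order of 0.31 at the transition state and an O2-C6 bond order of 0.54. Elsewhere in the ring sit a C5-O2 bond order of 1.28 and a C6-C3 bond order of 1.26. The other pair in the ring shows a C1-C5 bond order of 1.47 and a C3-C7 bond order of 1.52. C1-C7 has made 31% of its change in bond order, and O2-C6 has made 41% of its change in bond order. The two forming and breaking bonds have made 36% of their change in bond order on average, with a synchronicity of 0.86 at the transition state. Along the path the bonds change in one stage. The blind forecast that the transition state would be central does not hold: this is an early transition state.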